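`N#CC[C:2]1=[CH:5][C@H:9](c2ccccc2)[S:8](=O)(=O)[CH2:4]1>>N#CC[C:2](/[CH:5]=[CH:9]/c1ccccc1)=[CH2:4].O=[S:8]=O`

`COC(=O)O[C:2]1=[CH:5][C@H:9](c2ccccc2)[S:8](=O)(=O)[CH2:4]1>>COC(=O)O[C:2](/[CH:5]=[CH:9]/c1ccccc1)=[CH2:4].O=[S:8]=O`

The pair shown is made of two reactions of a single class: each time, from left to right as drawn, a cheletropic loss of sulfur dioxide from a 3-sulfolene to a diene.

Both members start from the same five-membered ring of C2, C5, C9, S8 and C4, with a double bond between C2 and C5, a phenyl group on C9 and two oxygen atoms on S8. On the right-hand side of each reaction stand two molecules: sulfur dioxide, which holds S8 and its two oxygen atoms, and an open-chain diene, which holds C4, C2, C5 and C9. Two bonds break in both reactions, C9-S8 and C4-S8, and with them the ring is gone. No atoms are joined on the right-hand side that were not already joined on the left. C9-C5 rises to a double bond, drawn trans, C2-C4 rises to a double bond, with C4 as a methylene end, and C5-C2 drops to a single bond.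

The one group that is changed stands on C2. In the cyanomethyl member it is a methylene carbon bearing a cyano group; in the methoxycarbonyloxy member it is an oxygen atom bound to a carbonyl carbon that bears a methoxy group. On both sides the group sits directly on an atom whose bonds change: on the left, on the ring atom C2, next to C4; on the right, on the diene carbon C2, between C4 and C5.

Structures are not part of the comparison: reactants and products are the gas-phase ones in both media; right-hand side less left-hand side, taken between the separate, relaxed molecules of the two sides: that is either member's reaction energy; neither the kind of energy nor the level changes: each number is an electronic reaction energy at B3LYP-D3(BJ)/def2-SVP; which member has the lower, that is the more negative, reaction energy is said only for differences above 1.0 kcal/mol.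

In the gas phase the reaction energy of the cyanomethyl member is 3.8 kcal/mol and that of the methoxycarbonyloxy member 3.5 kcal/mol; neither is named as the lower, since 0.3 kcal/mol is too close to call.

The cyanomethyl member's reaction energy in a conductor-like polarizable continuum model of acetonitrile amounts to 7.3 kcal/mol, the methoxycarbonyloxy member's to 6.1 kcal/mol, so that the methoxycarbonyloxy member lies 1.2 kcal/mol lower.

The methoxycarbonyloxy member's reaction energy less the cyanomethyl member's equals the energy of an exchange on paper, in which the methoxycarbonyloxy member's reaction runs forwards and the cyanomethyl member's backwards.

The step from the gas phase to the conductor-like model of acetonitrile changes the reaction energy of the cyanomethyl member by +3.5 kcal/mol and that of the methoxycarbonyloxy member by +2.6 kcal/mol; that takes the difference from -0.3 kcal/mol to -1.2 kcal/mol: a change of 0.9 kcal/mol.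

In this class, where 365 pairs of 285 reactions are counted, 0.5 kcal/mol is the median size of a difference's change, 3.2 kcal/mol that of a reaction energy's shift; in eight pairs out of ten the change is 0.9 kcal/mol or less; a lower member is named in the gas phase in 269 pairs; in the conductor-like model of acetonitrile that member stays lower in 258, gives way in none, and the call is too close in 11; the pairs counted for the class include this pair.

If a pair is a new one of this class, take the difference as it stands in the gas phase and use that value in the conductor-like model of acetonitrile: eight pairs out of ten stay within 0.9 kcal/mol; the ranking is kept in 258 of 269 ranked pairs; one reaction energy alone shifts by 3.2 kcal/mol in the median, at least double the 0.5 kcal/mol of a difference; the accuracy of the continuum model is not what these counts test.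

The rule, applied to this pair, misses by 0.9 kcal/mol, within the 0.9 kcal/mol allowed; the call is too close in the gas phase; in the conductor-like model of acetonitrile the lower reaction energy belongs to the methoxycarbonyloxy member.

How often such an estimate holds was counted on some computed cases of the class; for further cases it may hold less often.

With the geometries unchanged, a better level, ωB97M-V/def2-TZVP, gives gas-phase reaction energies of +13.3 kcal/mol for the cyanomethyl member and +14.0 kcal/mol for the methoxycarbonyloxy member. In acetonitrile, by the same solvent shifts as above, they become +16.8 kcal/mol for the cyanomethyl member and +16.6 kcal/mol for the methoxycarbonyloxy member, so there the two reaction energies are too close to rank.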